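Question: for the cycloaddition `c1coc([C:1]([CH:8]=[CH2:9])=[O:3])c1.C1C[CH:5]=[CH:4]1>>c1coc([C:1]2=[CH:8][CH2:9][C@H:4]3CC[C@H:5]3[O:3]2)c1`, how high is the barrier, how long are the two forming bonds at the transition state, and where along the path does that transition state lie?

The forecaster could see the two drawn reactants, the drawn product, the list of bonds that change, and the level and medium asked for. It could see no energy, no length and no bond order of the calculation. What the drawings show is this: partner A is `[CH2:9]=[CH:8][C:1](=[O:3])c1ccco1`, which bears C1, O3, C8 and C9, and partner B is `[CH:5]1=[CH:4]CC1`, which bears C4 and C5. In partner A a furan ring sits on the carbonyl carbon C1, which carries the oxygen O3 and the vinyl group made of C8 and C9. Partner B is a four-membered ring with one double bond. In the product C9-C4 forms and O3-C5 forms, which closes a six-membered ring holding one oxygen, fused to the four-membered ring. As drawn, C8-C1 rises to a double bond. C9-C8 drops to a single bond. C1-O3 drops to a single bond, and C4-C5 drops to a single bond as well. The reacting atoms form a ring of six atoms at the saddle point, and its shape is endo.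

From these structures the forecaster reasoned as follows. It thought that the four atoms O3, C1, C8 and C9 would act as the electron-poor component, and it assumed that the alkene would supply the electrons. The forecaster judged C9 to be the most electrophilic site of that component, so it expected the carbon-carbon contact to be the tighter of the two. The carbon-oxygen contact was expected to stay clearly longer. On the barrier, the forecaster argued that the small ring of the alkene should make the reaction easier than with an ordinary alkene. It also reasoned that the alkene is not strongly polarised, so the climb from the complex should stay appreciable. As to position, the forecaster concluded that the transition state would be central.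

Now the calculation, beginning with geometry. The path has a single stage. For the carbon-carbon contact the optimised saddle point has a C9-C4 distance of 2.02 Å at the transition state; the forecast of 2.15 Å for C9-C4 was 0.13 Å too long, which counts as a hit. The carbon-oxygen contact comes with an O3-C5 distance of 2.23 Å. The forecast of 2.55 Å for O3-C5 was 0.32 Å too long. For scale, the finished ring shows a C9-C4 distance of 1.53 Å at the product end of the path and an O3-C5 distance of 1.42 Å.

The next question is how far the bonding has changed at that point. A word on definitions: the charges are IAO charges and the bond orders are of Wiberg's kind, in the IAO basis, at B3LYP-D3(BJ)/def2-SVP. Between the two new contacts, the bond order of C9-C4 at the transition state, 0.46, is larger than that of O3-C5, 0.26. Expressed as progress, C9-C4 has made 46% of its change in bond order at the transition state, and O3-C5 has made 27% of its change in bond order. Across both, the two forming bonds have made 37% of their change in bond order on average. Concerning the place of the saddle point on the path, the blind forecast that the transition state would be central does not hold: the transition state is early.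

Electron flow between the molecules can be read from the fragment charges: partner A has taken up 0.19 e of charge at the transition state. The frontier orbitals give the matching comparison, where the gap from the HOMO of partner A to the LUMO of partner B at B3LYP-D3(BJ)/def2-SVP, 7.2 eV, is larger than the gap from the HOMO of partner B to the LUMO of partner A at B3LYP-D3(BJ)/def2-SVP, 4.7 eV.

What remains is the energy. By convention, energies are given in electronic energy at ωB97M-V/def2-TZVP//B3LYP-D3(BJ)/def2-SVP in the gas phase, unless something else is named, and a barrier is counted from the complex of the two partners. Counted from the free molecules, the 14.9 kcal/mol of electronic energy to distort partner A, the 10.5 kcal/mol of electronic energy to distort partner B and the electronic interaction energy of -12.0 kcal/mol between them add up to the barrier of 13.4 kcal/mol in electronic energy above the separated molecules at B3LYP-D3(BJ)/def2-SVP in the gas phase. The ring closure comes with a reaction energy in electronic energy between the minima at the two ends of the path at ωB97M-V/def2-TZVP//B3LYP-D3(BJ)/def2-SVP in the gas phase that comes to -31.2 kcal/mol. The climb itself is found as a barrier of 22.5 kcal/mol in electronic energy above the complex of the two partners at ωB97M-V/def2-TZVP//B3LYP-D3(BJ)/def2-SVP in the gas phase. The blind forecast of 25.0 kcal/mol for the barrier in electronic energy above the complex of the two partners at ωB97M-V/def2-TZVP//B3LYP-D3(BJ)/def2-SVP in the gas phase was 2.5 kcal/mol too high.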